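`C[N+:9]([B-:7](F)(F)[CH2:2][CH:1]=[CH2:8])=[CH2:5]`

The ring in which the bonds change has six atoms, C5, N9, B7, C2, C1 and C8, and the step is drawn as `C[N+:9]([B-:7](F)(F)[CH2:2][CH:1]=[CH2:8])=[CH2:5]>>C[N:9]([B:7](F)F)[CH2:5][CH2:8][CH:1]=[CH2:2]`. The step drawn here, read from left to right, is a transfer of the allyl group from boron to the imine carbon within the adduct of an allylborane with an imine, over a ring of six, giving an aminoborane.

What do the structures ask of this ring? In the reactant, B7 bears two fluorine atoms and the allyl group through C2, with a formal negative charge on boron. N9 bears a methyl group and a double bond to C5, with a formal positive charge on nitrogen. C8 is the methylene end of the double bond to C1. In the product, neither boron nor nitrogen has a formal charge, and C5 is bonded to C8.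

C8-C5 forms and C2-B7 breaks. C1-C2 rises to a double bond, while C8-C1 and N9-C5 each drop to a single bond.

How long are the two reacting bonds at the saddle point? The optimised structure has lengths of 2.11 Å for C8-C5 and 1.80 Å for C2-B7 at the transition state. For comparison, the ends of the path have a C8-C5 distance of 1.54 Å at the product end of the path and a C2-B7 distance of 1.64 Å at the reactant end of the path.

By bond order is meant the Wiberg bond order in the IAO basis, by charge the IAO charge, at B3LYP-D3(BJ)/def2-SVP. How far has each reacting bond come on that measure? The saddle point carries a bond order of 0.42 for C8-C5 at the transition state and a bond order of 0.60 for C2-B7. C8-C5 stands at 41% of its change in bond order, and C2-B7 stands at 29% of its change in bond order.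

What of the other bonds in the ring? The same structure has a bond order of 1.30 for C1-C2, a bond order of 1.49 for C8-C1 and a bond order of 1.43 for N9-C5.

Where between reactant and product does this point lie? On average the two forming and breaking bonds stand at 35% of their change in bond order, with a synchronicity of 0.83 at the transition state. The saddle point is early, and the path runs in one stage.

How high is the climb, and where does the step end? Here the level is B3LYP-D3(BJ)/def2-TZVP//B3LYP-D3(BJ)/def2-SVP in the gas phase, energies are told in free energy (harmonic, 1 atm) and a barrier is measured from the reactant at its lowest located minimum, save where something else is named. The calculation finds a barrier of 8.6 kcal/mol in free energy (harmonic, 1 atm) above the reactant at its lowest located minimum at B3LYP-D3(BJ)/def2-TZVP//B3LYP-D3(BJ)/def2-SVP in the gas phase. The end of the step brings a reaction energy that comes to -22.5 kcal/mol in free energy (harmonic, 1 atm) between the reactant and the product, each at its lowest located minimum at B3LYP-D3(BJ)/def2-TZVP//B3LYP-D3(BJ)/def2-SVP in the gas phase.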